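`C[C:1]([CH:5]=[CH2:8])=[CH2:9].O=C1OCC[C:7]1=[CH2:4]`

What does changing the group on C1 from methyl to bromo do to the barrier of the endo cycloaddition of the diene `[CH2:8]=[CH:5][C:1](=[CH2:9])C` or `C=CC(=C)Br` with the lactone `[CH2:4]=[C:7]1CCOC1=O`?

As drawn, the methyl group or the bromine atom sits on C1, an inner carbon of the diene, and the two members differ in nothing else. C1 is bonded to C5 and to C9. C9 is a terminus of the diene and forms the new bond C9-C7, which places the varied group next to an atom that gains a bond. C8, the other terminus, is bonded to C5 and forms the new bond C8-C4. C7 is the ring carbon of the lactone beside the carbonyl group, and it carries the methylene carbon C4. C5-C1 rises to a double bond while C1-C9, C5-C8 and C4-C7 drop to single bonds, and the reacting atoms form a ring of six atoms at the transition state.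

The forecaster reasoned that the methyl group would raise the top occupied orbital of the diene and would lower the barrier by tightening the interaction with the lactone. The forecaster thought that bromine would withdraw electrons inductively and would leave the diene about as reactive as the parent or slightly less. It expected the halogen beside the forming C9-C7 bond to add some further cost. The forecaster concluded that the methyl member would have the lower barrier and named a figure for the gap.

Unless something else is named, an energy here is an electronic energy at ωB97M-V/def2-TZVP on geometries from B3LYP-D3(BJ)/def2-SVP in the gas phase, and a barrier is counted from the separated molecules. The blind forecast that the methyl member would have the lower barrier holds: the barrier in electronic energy above the separated molecules at ωB97M-V/def2-TZVP//B3LYP-D3(BJ)/def2-SVP in the gas phase for the methyl member, 18.0 kcal/mol, is lower than that for the bromo member, 19.1 kcal/mol. On the size of the gap, the blind forecast of 1.5 kcal/mol for the gap by which the methyl member would lie below the other, both barriers taken in electronic energy above the separated molecules at ωB97M-V/def2-TZVP//B3LYP-D3(BJ)/def2-SVP in the gas phase, came out 0.4 kcal/mol too large, which counts as a hit. From one member to the other, the barrier in electronic energy above the separated molecules at ωB97M-V/def2-TZVP//B3LYP-D3(BJ)/def2-SVP in the gas phase of the bromo member lies 1.1 kcal/mol above that of the methyl member.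

The transition states come next, beginning with C9-C7, the new bond beside the varied group, and then C8-C4. By bond order is meant the Wiberg bond order in the IAO basis, by charge the IAO charge, at B3LYP-D3(BJ)/def2-SVP. In the optimised structures, at the transition state of the methyl member, C8-C4 is further along than C9-C7. Across the pair, the two members are about the same in the mean share of their change in bond order that the two forming bonds have made, the charge on C8, the charge on C9, the charge on C4, the charge on C7 and the synchronicity, all at the transition state. On the position along the path, the transition state is early in both members.

At the product end of the step, the reaction energy in electronic energy between the separate, relaxed molecules of the two sides at ωB97M-V/def2-TZVP//B3LYP-D3(BJ)/def2-SVP in the gas phase for the methyl member, -48.5 kcal/mol, and that for the bromo member, -48.2 kcal/mol, are about the same. Finally, the barrier in electronic energy above the separated molecules at B3LYP-D3(BJ)/def2-SVP in the gas phase for the bromo member, 12.1 kcal/mol, is higher than that for the methyl member, 10.4 kcal/mol.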